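The frontier orbital energies of the two molecules open this case, and the molecules need names: partner A is `CCC(=O)/[C:9](C)=[S+:4]/[O-:1]`, which bears O1, S4 and C9, and partner B is `[CH:7]#[C:3]C(C)=O`, which bears C3 and C7. Throughout, energies are given in electronic energy at ωB97M-V/def2-TZVP//B3LYP-D3(BJ)/def2-SVP in the gas phase and a barrier is counted from the complex of the two partners, unless something else is named. Partner A has the HOMO of partner A at -7.2 eV at B3LYP-D3(BJ)/def2-SVP and the LUMO of partner A at -3.1 eV at B3LYP-D3(BJ)/def2-SVP. Partner B has the HOMO of partner B at -7.4 eV at B3LYP-D3(BJ)/def2-SVP and the LUMO of partner B at -1.8 eV at B3LYP-D3(BJ)/def2-SVP.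

The step as drawn is `CCC(=O)/[C:9](C)=[S+:4]/[O-:1].CC(=O)[C:3]#[CH:7]>>CCC(=O)[C@@:9]1(C)[S:4][O:1][CH:7]=[C:3]1C(C)=O`. The step drawn here, read from left to right, is a 1,3-dipolar cycloaddition of a sulfine (a thiocarbonyl oxide) to an alkyne. This sulfine has two forms, and this step starts from the one with the larger group on carbon across from the oxygen; its barrier and reaction energy count from that form alone.

The drawing tells us what has to change. Two bonds form, C9-C3 and O1-C7, and a five-membered ring closes through C9, S4, O1, C7 and C3. C9-S4 drops to a single bond, and the triple bond C3-C7 becomes a double bond in the product. The formal charges on S4 and O1 are gone from the drawn product. C9 bears a methyl group and a propanoyl group, C3 bears an acetyl group, and C7 bears only a hydrogen.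

Charge and bond order carry the next questions, and here by bond order is meant the Wiberg bond order in the IAO basis, by charge the IAO charge, at B3LYP-D3(BJ)/def2-SVP. Which orbital pairing has the narrower gap, and which way does charge actually move? Across the two pairings, the gap from the HOMO of partner B to the LUMO of partner A at B3LYP-D3(BJ)/def2-SVP, 4.3 eV, is smaller than the gap from the HOMO of partner A to the LUMO of partner B at B3LYP-D3(BJ)/def2-SVP, 5.4 eV. At the saddle point, partner A has given up 0.04 e of charge at the transition state, and partner B has taken up 0.04 e of charge at the transition state.

What does that saddle point look like? The reacting atoms form a ring of five atoms there, and the optimised structure has lengths of 2.43 Å for C9-C3 and 1.92 Å for O1-C7 at the transition state. For comparison, the path ends with C9-C3 at 1.53 Å at the product end of the path and O1-C7 at 1.33 Å. How far has each new bond come? In the calculation, C9-C3 has covered 24% of the way to its product bond order at the transition state, and O1-C7 has covered 36% of the way to its product bond order. The bonds inside the partners stand at a C9-S4 bond order of 1.33, a C3-C7 bond order of 2.38 and an S4-O1 bond order of 1.11. The same structure has a synchronicity of 0.80 at the transition state. Where does it lie between the two ends? On average the two forming bonds stand at 30% of their change in bond order at the transition state, and the transition state is early.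

How high is this point? The climb comes out as a 27.3 kcal/mol barrier above the complex of the two partners, in electronic energy at ωB97M-V/def2-TZVP//B3LYP-D3(BJ)/def2-SVP in the gas phase. What does it cost to bend each partner into shape, and what do the partners return to each other? A second count, from the separated molecules, addresses this: the 15.0 kcal/mol of electronic energy to distort partner A, the 9.6 kcal/mol of electronic energy to distort partner B and the electronic interaction energy of -16.8 kcal/mol between them add up to the barrier of 7.8 kcal/mol in electronic energy above the separated molecules at B3LYP-D3(BJ)/def2-SVP in the gas phase.

Where does the step end? The path finishes with a reaction energy of -46.5 kcal/mol between the minima at the two ends of the path, in electronic energy at ωB97M-V/def2-TZVP//B3LYP-D3(BJ)/def2-SVP in the gas phase.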